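In `COc1cccc([N:9]=[N+:2]=[N-:4])c1.N#C[C:5]#[C:7]C#N>>COc1cccc(-[n:9]2[n:2][n:4][c:7](C#N)[c:5]2C#N)c1` two bonds have to be made, N9-C5 and N4-C7, and the drawing demands none that is broken outright: every atom keeps the neighbours it had. N9 carries the aromatic ring with its methoxy group, while C5 and C7 each carry a cyano group. The product holds a five-membered ring, closed by the two new bonds.

The step drawn here, read from left to right, is a 1,3-dipolar cycloaddition of an azide to an alkyne.

Before any number is trusted, what has to be known? To begin with, which structures stand behind it. The saddle point and the minima on both sides were optimised at B3LYP-D3(BJ)/def2-SVP, and every other level in this account is a single point on those geometries. Two questions are then open. How far does the barrier of this one saddle point differ from level to level? And what becomes of the reaction energy on the same structures? Here the level is B3LYP-D3(BJ)/def2-SVP in the gas phase, energies are told in electronic energy and a barrier is measured from the separated molecules, save where something else is named.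

The shifts come before the barriers themselves, each counted against the level of the geometry. What does B3LYP/6-31G(d) do to the barrier? Set against B3LYP-D3(BJ)/def2-SVP, B3LYP/6-31G(d)//B3LYP-D3(BJ)/def2-SVP raises the barrier, counted from the separated molecules, by 6.4 kcal/mol; both barriers are in electronic energy in the gas phase. Two levels come next that carry one functional name on two basis sets, and each needs its own check. Set against B3LYP-D3(BJ)/def2-SVP, M06-2X/6-311+G(d,p)//B3LYP-D3(BJ)/def2-SVP raises the barrier, counted from the separated molecules, by 4.5 kcal/mol; both barriers are in electronic energy in the gas phase. Set against B3LYP-D3(BJ)/def2-SVP, M06-2X/def2-TZVP//B3LYP-D3(BJ)/def2-SVP raises the barrier, counted from the separated molecules, by 6.8 kcal/mol; both barriers are in electronic energy in the gas phase. One level remains, and the same question goes to it. Set against B3LYP-D3(BJ)/def2-SVP, PBE0-D3(BJ)/def2-TZVP//B3LYP-D3(BJ)/def2-SVP raises the barrier, counted from the separated molecules, by 1.8 kcal/mol; both barriers are in electronic energy in the gas phase.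

A shift is a difference, and a difference leaves open where the barrier itself stands. What height does each level give, taken in the same order? The list opens with an 11.0 kcal/mol barrier above the separated molecules, in electronic energy at B3LYP-D3(BJ)/def2-SVP in the gas phase. Next stands a 17.4 kcal/mol barrier above the separated molecules, in electronic energy at B3LYP/6-31G(d)//B3LYP-D3(BJ)/def2-SVP in the gas phase. The third entry is a 15.5 kcal/mol barrier above the separated molecules, in electronic energy at M06-2X/6-311+G(d,p)//B3LYP-D3(BJ)/def2-SVP in the gas phase. Beside it comes a 17.8 kcal/mol barrier above the separated molecules, in electronic energy at M06-2X/def2-TZVP//B3LYP-D3(BJ)/def2-SVP in the gas phase. The list closes with a 12.8 kcal/mol barrier above the separated molecules, in electronic energy at PBE0-D3(BJ)/def2-TZVP//B3LYP-D3(BJ)/def2-SVP in the gas phase.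

A barrier leaves the far end of the path untold, and that end needs a question of its own: what lies between the two sides? The calculation gives a reaction energy that comes to -66.3 kcal/mol between the separate, relaxed molecules of the two sides, in electronic energy at B3LYP-D3(BJ)/def2-SVP in the gas phase. Then comes a reaction energy that comes to -60.7 kcal/mol between the separate, relaxed molecules of the two sides, in electronic energy at B3LYP/6-31G(d)//B3LYP-D3(BJ)/def2-SVP in the gas phase. The third entry is a reaction energy that comes to -69.5 kcal/mol between the separate, relaxed molecules of the two sides, in electronic energy at M06-2X/6-311+G(d,p)//B3LYP-D3(BJ)/def2-SVP in the gas phase. Beside it stands a reaction energy that comes to -67.1 kcal/mol between the separate, relaxed molecules of the two sides, in electronic energy at M06-2X/def2-TZVP//B3LYP-D3(BJ)/def2-SVP in the gas phase. The account closes with a reaction energy that comes to -71.6 kcal/mol between the separate, relaxed molecules of the two sides, in electronic energy at PBE0-D3(BJ)/def2-TZVP//B3LYP-D3(BJ)/def2-SVP in the gas phase.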